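`C/[CH:7]=[CH:4]/[CH2:6][O:9]/[CH:2]=[CH:5]\c1cccc(C#N)c1`

A methyl group sits on C7, and C7 is doubly bonded to C4. A phenyl ring with a cyano group meta to its point of attachment sits on C5, and C5 is doubly bonded to C2. O9 joins C2 to the methylene carbon C6, and C6 is bonded to C4. The step as drawn is `C/[CH:7]=[CH:4]/[CH2:6][O:9]/[CH:2]=[CH:5]\c1cccc(C#N)c1>>C[C@@H:7]([CH:4]=[CH2:6])[C@H:5](c1cccc(C#N)c1)[CH:2]=[O:9]`. Reading the two sides, C5-C7 forms and O9-C6 breaks. C2-O9 rises to a double bond and C6-C4 rises to a double bond, while C5-C2 drops to a single bond and C4-C7 drops to a single bond. As drawn, from left to right, this step is a Claisen-type [3,3]-sigmatropic rearrangement of an allyl vinyl or allyl aryl ether, sulfide or amine.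

The forecaster expected a barrier like that of a substituted aliphatic analogue, lowered somewhat by conjugation of the aryl ring on C5. The forecaster reasoned that the aryl group on C5 and the lone pairs on O9 would aid the loosening of O9-C6, so that O9-C6 should change first and C5-C7 should follow. The forecaster judged that the step should release energy as a strong carbonyl group appeared at C2-O9, and it concluded that the transition state should be central. The forecaster assumed a single transition state on a smooth surface and expected a path in one stage.

For the path, energies are given in electronic energy at B3LYP-D3(BJ)/def2-SVP in the gas phase and a barrier is counted from the minimum at the reactant end of the path, unless something else is named. Here the charges are IAO charges and the bond orders are of Wiberg's kind, in the IAO basis. The bonds to look at are C5-C7 and O9-C6: 27% into the stretch of the path in which the bonds change, the electronic energy at B3LYP-D3(BJ)/def2-SVP in the gas phase stands at 22.1 kcal/mol above the minimum at the reactant end of the path; C5-C7 is 2.64 Å long (bond order 0.13), O9-C6 is 1.89 Å long (0.50). At the transition state the six atoms C7, C4, C6, O9, C2 and C5 form a ring, in the chair form.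

Where does the transition state lie? 40% of the stretch of the path in which the bonds change lies before the transition state. The blind forecast that the transition state would be central holds: at the transition state the two forming and breaking bonds stand, on average, at 45% of their change in bond order; under 40% counts as early and over 60% as late, so it is central; the per cent of the stretch measures something else, the place on the way.

Do C5-C7 and O9-C6 change together or one after the other? The blind forecast that O9-C6 would change before C5-C7 along the path holds: along the path C5-C7 lags behind O9-C6. In numbers, O9-C6 has made half of its change by 30% of the stretch of the path in which the bonds change, and C5-C7 has made half of its change by 63% of that stretch. The blind forecast that the path would run in one stage holds: along the path the bonds change in one stage.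

How high is the saddle point? Computed, the climb comes out as a 30.2 kcal/mol barrier in electronic energy above the minimum at the reactant end of the path at ωB97M-V/def2-TZVP//B3LYP-D3(BJ)/def2-SVP in the gas phase. Beside it stands a 23.7 kcal/mol barrier in electronic energy above the minimum at the reactant end of the path at B3LYP-D3(BJ)/def2-SVP in the gas phase. The blind forecast of 28.0 kcal/mol for the barrier in electronic energy above the minimum at the reactant end of the path at B3LYP-D3(BJ)/def2-SVP in the gas phase was 4.3 kcal/mol too high.

Then C5-C7 and O9-C6 once more: 98% into the stretch of the path in which the bonds change, the electronic energy at B3LYP-D3(BJ)/def2-SVP in the gas phase stands at 0.6 kcal/mol above the minimum at the reactant end of the path; C5-C7 is 1.70 Å long (bond order 0.85), O9-C6 is 2.59 Å long (0.02). At 98% of that stretch the path is not yet at its end: the energy there lies 9.3 kcal/mol above the minimum at the product end of the path. The calculation gives a reaction energy of -8.7 kcal/mol in electronic energy between the minima at the two ends of the path at B3LYP-D3(BJ)/def2-SVP in the gas phase.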